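At the reactant end of the path, before any bond has started to change, the reaction as drawn is `C[n:6]1[n:3][n:1][c:9](-c2cc(F)cc(F)c2)[n:4]1>>C[N-:6][N+:4]#[C:9]c1cc(F)cc(F)c1.[N:3]#[N:1]`. As drawn, from left to right, this step is a loss of dinitrogen from a 2,5-disubstituted tetrazole to a nitrile imine. The reactant, `C[n:6]1[n:3][n:1][c:9](-c2cc(F)cc(F)c2)[n:4]1`, is built on a five-membered ring of four nitrogen atoms and one carbon atom. Going round the ring from the nitrogen that bears the methyl group, the labels run N6, N3, N1, C9, N4, and N4 is bonded back to N6. N6 carries the methyl group. C9 carries a difluorophenyl group, a phenyl ring with a fluorine atom on each of its two meta positions. The two ring carbons of that group directly beside its point of attachment bear hydrogen, and so does the carbon between the two fluorine-bearing positions. N3, N1 and N4 carry no substituent, and each has two ring neighbours alone. The two substituted ring atoms are separated by N4 on one side and by N3 and N1 on the other.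

Two bonds break as drawn: C9-N1 breaks, and N6-N3 breaks. Each of them has a substituted atom at one end, C9 with its difluorophenyl group in C9-N1 and N6 with its methyl group in N6-N3. The other end of each is an unsubstituted nitrogen, N1 in one case and N3 in the other, and these two nitrogens are bonded to each other. No new bond appears between atoms that are apart in the reactant. N3 and N1 leave as one unit, the dinitrogen molecule `[N:3]#[N:1]`, in which N3-N1 is drawn as a triple bond. The other three ring atoms stay linked as an open chain in `C[N-:6][N+:4]#[C:9]c1cc(F)cc(F)c1`. There C9-N4 is drawn as a triple bond, N4 bears a formal positive charge, and N6 bears a formal negative charge. The reactant and dinitrogen carry no formal charges. The product side holds two molecules, and neither contains the five-membered ring. The methyl group remains on N6 and the difluorophenyl group remains on C9 from one end of the reaction to the other.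

A bond's progress is the share made of its change in Wiberg bond order from end to end of the path; the energies, electronic, in the gas phase, at B3LYP-D3(BJ)/def2-SVP, count from the minimum at the reactant end of the path. The barrier comes to 44.6 kcal/mol, the reaction energy to +25.9 kcal/mol. The saddle point has C9-N1 at 1.83 Å (bond order 0.49) and N6-N3 at 2.18 Å (bond order 0.31). There the two breaking bonds have come 70% of their way on the mean; in its class, 256 steps computed alike, the median is 68% and eight of ten lie between 67% and 70%: this step lies at the upper edge of that span, within a point of its end. Of these steps the half with a reaction energy of +19.1 kcal/mol or under has its saddle points at a median of 68%, the other half at 68%: within a point of each other: in this class the two halves do not part; this step is of the more uphill half. Taken class by class, 154 classes computed alike: the classes' saddle points lie at a median of 26% in the third with the most downhill median reaction energies (-108.0 kcal/mol to -35.0 kcal/mol), 39% in the middle third, 51% in the third at the uphill end (-10.0 kcal/mol to +38.3 kcal/mol); this step's class, at +19.1 kcal/mol, belongs to the last third; for related steps textbooks know this direction, the more downhill the earlier the saddle point, as the Hammond postulate. A next step of this step's class has 2 points to allow for around the class's median: eight of ten or more of its steps keep within that.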